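In `[C@@]12(C(c3c(cc(O)c(OC[CH:9]=[CH2:7])[c:5]3)C1)=C1C=CC(=O)C(O)=C1OC2)O>>[C@]12(O)C(c3c(C1)cc(c1[c:5]3[C@@H:9](CO1)[CH2:7])O)=C1C(=C(C(C=C1)=O)O)OC2`, the reactant carries its unpaired electron on the ring carbon C5. The next ring carbon bears the ether oxygen of an allyl group, whose inner alkene carbon is C9 and whose terminal carbon is C7. C9-C5 is the one bond drawn as forming, and in the product a new ring runs through the ether oxygen. C7-C9 becomes a single bond, which leaves the unpaired electron on C7. The drawing shows a five-membered ring closure by an aryl radical onto an allyl group.

The forecaster reasoned that the aryl radical at C5 had little stabilisation to lose. It reasoned that a weak alkene pi bond was being traded for a strong new bond, and that this should mean an early transition state. The forecaster expected the short tether to restrict the angle of attack, and it judged this cost the main source of the electronic barrier. Freezing the rotors of the allyl arm was thought to add an entropy penalty to the free energy barrier. An early transition state should leave the forming C9-C5 bond long.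

The alkene carbons come in with C7-C9 measuring 1.32 Å at the start of the path. How long are the two bonds at the top of the barrier? The optimised structure has a C9-C5 separation of 2.30 Å at the saddle point and C7-C9 measuring 1.35 Å at the saddle point. The guess of 2.30 Å for C9-C5 was right to the printed digit. The finished ring has C9-C5 at 1.52 Å in the path's last minimum and C7-C9 measuring 1.48 Å at the path's product end.

Now the climb itself. Gas-phase free energy (low modes after Grimme, 1 atm and 298 K) is meant, counted from the minimum at the start of the path. The geometries and energies come from the neural network potential OrbMol v2. The ring closure faces a 4.3 kcal/mol barrier. The blind guess of 6.0 kcal/mol for the barrier ended up 1.7 kcal/mol too high. Where does the step come to rest? The ring closure comes with a -28.9 kcal/mol reaction energy between the two end minima. The barrier rests on a single initial conformer. The potential was trained to match ωB97M-V in def2-TZVPD.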